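The bonds that have to be made and unmade are named by the atom labels of `[CH2:2]=[O+:9][O-:8].C[C:7](C1CC1)=[CH2:1]>>C[C@:7]1(C2CC2)[CH2:2][O:9][O:8][CH2:1]1`. The step drawn here, read from left to right, is a 1,3-dipolar cycloaddition of a carbonyl oxide to an alkene. The left side holds two molecules: the carbonyl oxide `[CH2:2]=[O+:9][O-:8]`, a chain of the three heavy atoms C2, O9 and O8, and the alkene `[CH2:1]=[C:7](C)C1CC1`, with its double bond between C7 and C1. The right side holds one molecule, `C[C:7]1(C2CC2)[CH2:2][O:9][O:8][CH2:1]1`. Two bonds form: C2-C7 and O8-C1. C2-O9 drops to a single bond, and C7-C1 drops to a single bond. No pair of atoms bonded on the left stands apart on the right. The ring of the product has five atoms: C7, C2, O9, O8 and C1. In the carbonyl oxide, C2 is the carbon end, O9 is the middle atom with the formal positive charge, and O8 is the oxygen end with the formal negative charge. The product carries no formal charge. C7 bears a methyl group and a cyclopropyl group, and C1 and C2 each bear two hydrogens. The class is one in which two molecules become one; geometries, harmonic frequencies and energies are all computed at B3LYP-D3(BJ)/def2-SVP in the gas phase; for both reaction energies the reactant side's energy is taken off the product side's: a difference between the separate, relaxed molecules of the two sides. This step's reaction energy is -64.8 kcal/mol in electronic energy and -59.4 kcal/mol with zero-point energy: a correction of +5.4 kcal/mol. Zero-point energy is what vibrations hold even at absolute zero; two molecules end as one, so free motion has turned into further vibrations, and the product side holds more zero-point energy. Whatever the class, over 22,029 computed steps in which two molecules become one, the largest with 28 non-hydrogen atoms, the median correction is +4.5 kcal/mol, four in five from +3.4 kcal/mol to +5.6 kcal/mol; for a similar step of a class not counted here: add 4.5 kcal/mol to its electronic reaction energy; margin 1.1 kcal/mol. That margin comes from the classes counted, most of them cycloadditions, and holds less often outside them. +5.1 kcal/mol is the median correction of 241 counted steps of this one class; four in five of them lie from +4.5 kcal/mol to +5.5 kcal/mol; this step lies inside that range. On a further step of the class the estimate of the reaction energy with zero-point energy is its electronic reaction energy plus 5.1 kcal/mol, give or take 0.6 kcal/mol (how far that range reaches from its median); the two margins come from how far the corrections scatter; the error of the level itself is in neither. This step by the coarser rule: -60.3 kcal/mol, against -59.4 kcal/mol from the calculation, a gap of 0.9 kcal/mol, inside that rule's margin of 1.1 kcal/mol. With the class known, -64.8 kcal/mol plus 5.1 kcal/mol comes to -59.7 kcal/mol, which leaves 0.3 kcal/mol to the computed -59.4 kcal/mol, inside the class's margin of 0.6 kcal/mol; the nearer estimate is the class's.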